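Notes to self. The bonds that have to be made and broken in `C/[CH:8]=[CH:3]/[CH2:9][CH2:5]/[CH:6]=[CH:2]/F>>C[C@H:8]([CH:3]=[CH2:9])[C@H:2](F)[CH:6]=[CH2:5]`: C8-C2 forms and C9-C5 breaks.

Read the reactant along its chain. A methyl group stands on C8, and C8 is double-bonded to C3. C3 carries the methylene carbon C9, C9 is joined to the methylene carbon C5, and C5 carries C6. C6 is double-bonded to C2, which bears the fluorine. So two alkene units are linked through C9 and C5, and C8 and C2 are the outer alkene carbons that meet. Both double bonds are drawn trans.

The new single bond and the lost single bond are only part of the change. In the same step C3-C9 rises to a double bond and C5-C6 rises to a double bond, while C8-C3 drops to a single bond and C6-C2 drops to a single bond. Nothing enters and nothing leaves, so the product is an isomer of the reactant.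

Now the product. C8 carries a hydrogen, the methyl group, a vinyl group built from C3 and C9, and C2. C2 carries a hydrogen, the fluorine, a vinyl group built from C6 and C5, and C8. That gives two neighbouring stereocentres, drawn with defined configuration. The methylene carbons C9 and C5 stood in the middle of the chain and are now the terminal carbons of two separate vinyl groups. The methyl group stays on C8 and the fluorine stays on C2.

At the saddle point the reacting atoms C8, C3, C9, C5, C6 and C2 form a ring of six atoms, a chair. How high is the barrier to reach it?

Each number in a solvent rests on single points at the gas-phase geometries, in electronic energy at B3LYP-D3(BJ)/def2-SVP, and is set against the gas phase; the barrier is counted from the minimum at the reactant end of the path; up to 0.5 kcal/mol counts as about the same.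

For this chair, the calculation finds a barrier of 33.4 kcal/mol in the gas phase.

In the conductor-like model acetonitrile raises the barrier by 0.2 kcal/mol and toluene raises it by 0.1 kcal/mol: both count as about the same as in the gas phase.

In SMD acetonitrile raises the barrier by 0.4 kcal/mol and toluene raises it by 0.4 kcal/mol: both count as about the same as in the gas phase.

The conductor-like model and SMD lie within 0.5 kcal/mol of each other in the barrier, for each solvent.

Charges are IAO charges.

The labelled atoms are the six chain carbons C8, C3, C9, C5, C6 and C2 as drawn: at them C8-C2 forms, C9-C5 breaks, C3-C9 and C5-C6 rise to double bonds, and C8-C3 and C6-C2 drop to single bonds.

Signs aside, the labelled atoms bear about as much charge at the transition state as at the reactant end of the path.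

Of every 100 steps computed alike whose labelled atoms bear about as much charge, signs aside, at the transition state, acetonitrile in the conductor-like model lowers the barrier in 51, leaves it about the same in 33 and raises it in 16: this step is one of the 33 with about the same barrier; in SMD acetonitrile leaves this step's barrier about the same.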